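`[CH:2]#[N+:3][CH2-:7].C[C:4]#[C:9]c1ccccc1F`

On the alkyne, C4 carries a methyl group and C9 carries a fluorophenyl ring, with the fluorine on the ring carbon next to the attachment point. The reaction as drawn is `[CH:2]#[N+:3][CH2-:7].C[C:4]#[C:9]c1ccccc1F>>C[C:4]1=[C:9](c2ccccc2F)[CH:2]=[N:3][CH2:7]1`. In the other partner, C2 has one hydrogen and a triple bond to N3. N3 bears a formal plus charge, and C7 is a methylene end with a formal minus charge. On the drawing, C2-C9 forms and C7-C4 forms. The product has a five-membered ring with one nitrogen in it. As drawn, from left to right, this step is a 1,3-dipolar cycloaddition of a nitrile ylide to an alkyne.

From the structures one would expect the addition to go easily, since this dipole should be among the most reactive and its frontier orbitals should interact strongly with the empty orbital of the alkyne. The forecaster reasoned that the internal alkyne had to bend to reach the transition state. That bending should cost something compared with a terminal alkyne. For the overall change, the forecaster judged the dipole to be very high in energy. It expected a very strongly downhill step from such a start. It also reasoned that an alkyne would gain more than an alkene because the product kept a double bond conjugated with the aryl ring.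

Now for the numbers a chemist can weigh. What follows is electronic energy at ωB97M-V/def2-TZVP on geometries from B3LYP-D3(BJ)/def2-SVP in the gas phase, with each barrier counted from the separated molecules, wherever nothing else is named. The calculation places the saddle point at a barrier of 11.1 kcal/mol above the separated molecules, in electronic energy at ωB97M-V/def2-TZVP//B3LYP-D3(BJ)/def2-SVP in the gas phase. The blind forecast of 9.0 kcal/mol for the barrier in electronic energy above the separated molecules at ωB97M-V/def2-TZVP//B3LYP-D3(BJ)/def2-SVP in the gas phase turned out 2.1 kcal/mol too low.

The other place to start counting is the complex of the two partners, the minimum at the reactant end of the path. The saddle point then shows a barrier of 15.4 kcal/mol above the complex of the two partners, in electronic energy at ωB97M-V/def2-TZVP//B3LYP-D3(BJ)/def2-SVP in the gas phase. Counted from the complex of the two partners the barrier in electronic energy at B3LYP-D3(BJ)/def2-SVP in the gas phase is 5.7 kcal/mol higher than counted from the separated molecules. One caution: in a basis of this size each partner borrows the other's basis functions once the two are close, which lowers the complex and the transition state by a few kcal/mol against the separated molecules (basis-set superposition).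

Next, keep the structures and change the method. One set of structures, the saddle point and the minima on both sides as optimised at B3LYP-D3(BJ)/def2-SVP, gives a barrier in electronic energy above the separated molecules in the gas phase of 8.7 kcal/mol at B3LYP-D3(BJ)/def2-SVP, 7.2 kcal/mol at B3LYP-D3(BJ)/6-31G(d), 11.7 kcal/mol at ωB97X-D/6-311+G(d,p), 13.1 kcal/mol at ωB97X-D/def2-TZVP and 11.1 kcal/mol at ωB97M-V/def2-TZVP. Measured against the method behind the geometries, from B3LYP-D3(BJ)/def2-SVP to B3LYP-D3(BJ)/6-31G(d)//B3LYP-D3(BJ)/def2-SVP the barrier, counted from the separated molecules, falls by 1.5 kcal/mol; both barriers are in electronic energy in the gas phase. In the next comparison, from B3LYP-D3(BJ)/def2-SVP to ωB97X-D/6-311+G(d,p)//B3LYP-D3(BJ)/def2-SVP the barrier, counted from the separated molecules, rises by 3.0 kcal/mol; both barriers are in electronic energy in the gas phase. The last of these shifts is plain enough: from B3LYP-D3(BJ)/def2-SVP to ωB97X-D/def2-TZVP//B3LYP-D3(BJ)/def2-SVP the barrier, counted from the separated molecules, rises by 4.4 kcal/mol; both barriers are in electronic energy in the gas phase.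

Solvent comes last, with two models for each of two solvents. Going from the gas phase to a conductor-like polarizable continuum model of toluene at B3LYP-D3(BJ)/def2-SVP, in electronic energy, raises the barrier, counted from the separated molecules, by 1.1 kcal/mol; going from the gas phase to the SMD (solvation model based on density) continuum model of toluene at B3LYP-D3(BJ)/def2-SVP, in electronic energy, raises the barrier, counted from the separated molecules, by 1.2 kcal/mol. Going from the gas phase to a conductor-like polarizable continuum model of acetonitrile at B3LYP-D3(BJ)/def2-SVP, in electronic energy, raises the barrier, counted from the separated molecules, by 2.1 kcal/mol; going from the gas phase to the SMD (solvation model based on density) continuum model of acetonitrile at B3LYP-D3(BJ)/def2-SVP, in electronic energy, raises the barrier, counted from the separated molecules, by 1.8 kcal/mol.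

That leaves the question of where the step leads. The step delivers a -93.9 kcal/mol reaction energy between the separate, relaxed molecules of the two sides, in electronic energy at ωB97M-V/def2-TZVP//B3LYP-D3(BJ)/def2-SVP in the gas phase. The path ends on a -89.5 kcal/mol reaction energy between the minima at the two ends of the path, in electronic energy at ωB97M-V/def2-TZVP//B3LYP-D3(BJ)/def2-SVP in the gas phase. The geometry method gives a -84.0 kcal/mol reaction energy between the minima at the two ends of the path, in electronic energy at B3LYP-D3(BJ)/def2-SVP in the gas phase. The blind forecast of -68.0 kcal/mol for the reaction energy in electronic energy between the separate, relaxed molecules of the two sides at ωB97M-V/def2-TZVP//B3LYP-D3(BJ)/def2-SVP in the gas phase turned out 25.9 kcal/mol too high.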